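`Brc1ccc(/[N:9]=[CH:8]/[CH:3]=[CH:6]\[CH3:1])cc1`

The question asks what the step below is, at which level its structures were found, and what barrier and reaction energy each further level gives for it.

The reacting atoms form an open chain. A benzene ring with bromine para to the chain stands on N9, N9 is double-bonded to C8, C8 is joined to C3, C3 is double-bonded to C6, and C6 carries the methyl carbon C1, which holds H1. The reaction as drawn is `Brc1ccc(/[N:9]=[CH:8]/[CH:3]=[CH:6]\[CH3:1])cc1>>Brc1ccc([NH:9]/[CH:8]=[CH:3]\[CH:6]=[CH2:1])cc1`. Comparing the two sides, H1 leaves C1 and arrives on N9: H1-N9 forms and H1-C1 breaks. Along the chain, C1-C6 rises to a double bond, C3-C8 rises to a double bond, C6-C3 drops to a single bond and C8-N9 drops to a single bond.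

The step drawn here, read from left to right, is a [1,5] sigmatropic shift of hydrogen from a methyl group, cis to the imine carbon and facing the lone pair of nitrogen, to the nitrogen of a 1-azadiene, giving a dienamine.

The saddle point and the minima on both sides were optimised at B3LYP-D3(BJ)/def2-SVP, and every other level is a single point on those structures. Two questions are open. How high is the barrier at the level of the geometry, and what does each further level give?

Energies are given in electronic energy at B3LYP-D3(BJ)/def2-SVP in the gas phase and a barrier is counted from the reactant at its lowest located minimum, unless something else is named. The calculation finds a 26.4 kcal/mol barrier in electronic energy above the reactant at its lowest located minimum at B3LYP-D3(BJ)/def2-SVP in the gas phase. The two ends of the step are separated by a reaction energy that comes to 0.5 kcal/mol in electronic energy between the reactant and the product, each at its lowest located minimum at B3LYP-D3(BJ)/def2-SVP in the gas phase.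

The first single point keeps the basis set and uses B3LYP/def2-SVP. This level yields a 27.8 kcal/mol barrier in electronic energy above the reactant at its lowest located minimum at B3LYP/def2-SVP//B3LYP-D3(BJ)/def2-SVP in the gas phase. Its counterpart for the two ends is a reaction energy that comes to 0.8 kcal/mol in electronic energy between the reactant and the product, each at its lowest located minimum at B3LYP/def2-SVP//B3LYP-D3(BJ)/def2-SVP in the gas phase. In short form, going from B3LYP-D3(BJ)/def2-SVP to B3LYP/def2-SVP//B3LYP-D3(BJ)/def2-SVP, in electronic energy in the gas phase, raises the barrier, counted from the reactant at its lowest located minimum, by 1.4 kcal/mol.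

What happens when the basis set is the thing exchanged? With B3LYP-D3(BJ)/6-31G(d) the step has a 30.7 kcal/mol barrier in electronic energy above the reactant at its lowest located minimum at B3LYP-D3(BJ)/6-31G(d)//B3LYP-D3(BJ)/def2-SVP in the gas phase. Beside it stands a reaction energy that comes to 5.9 kcal/mol in electronic energy between the reactant and the product, each at its lowest located minimum at B3LYP-D3(BJ)/6-31G(d)//B3LYP-D3(BJ)/def2-SVP in the gas phase. Going from B3LYP-D3(BJ)/def2-SVP to B3LYP-D3(BJ)/6-31G(d)//B3LYP-D3(BJ)/def2-SVP, in electronic energy in the gas phase, raises the barrier, counted from the reactant at its lowest located minimum, by 4.3 kcal/mol.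

The triple-zeta basis set comes next, at B3LYP-D3(BJ)/def2-TZVP. Here the step shows a 29.0 kcal/mol barrier in electronic energy above the reactant at its lowest located minimum at B3LYP-D3(BJ)/def2-TZVP//B3LYP-D3(BJ)/def2-SVP in the gas phase. The two minima give a reaction energy that comes to 1.7 kcal/mol in electronic energy between the reactant and the product, each at its lowest located minimum at B3LYP-D3(BJ)/def2-TZVP//B3LYP-D3(BJ)/def2-SVP in the gas phase. Going from B3LYP-D3(BJ)/def2-SVP to B3LYP-D3(BJ)/def2-TZVP//B3LYP-D3(BJ)/def2-SVP, in electronic energy in the gas phase, raises the barrier, counted from the reactant at its lowest located minimum, by 2.6 kcal/mol.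

Two further functionals remain on that basis set. What does PBE0-D3(BJ)/def2-TZVP give? On those geometries the step has a 26.7 kcal/mol barrier in electronic energy above the reactant at its lowest located minimum at PBE0-D3(BJ)/def2-TZVP//B3LYP-D3(BJ)/def2-SVP in the gas phase, with a reaction energy that comes to 1.3 kcal/mol in electronic energy between the reactant and the product, each at its lowest located minimum at PBE0-D3(BJ)/def2-TZVP//B3LYP-D3(BJ)/def2-SVP in the gas phase. Going from B3LYP-D3(BJ)/def2-SVP to PBE0-D3(BJ)/def2-TZVP//B3LYP-D3(BJ)/def2-SVP, in electronic energy in the gas phase, moves the barrier, counted from the reactant at its lowest located minimum, by 0.3 kcal/mol: the two values count as about the same.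

And ωB97M-V/def2-TZVP? On the same geometries the step has a 30.8 kcal/mol barrier in electronic energy above the reactant at its lowest located minimum at ωB97M-V/def2-TZVP//B3LYP-D3(BJ)/def2-SVP in the gas phase. Its two minima are separated by a reaction energy that comes to 2.6 kcal/mol in electronic energy between the reactant and the product, each at its lowest located minimum at ωB97M-V/def2-TZVP//B3LYP-D3(BJ)/def2-SVP in the gas phase. Going from B3LYP-D3(BJ)/def2-SVP to ωB97M-V/def2-TZVP//B3LYP-D3(BJ)/def2-SVP, in electronic energy in the gas phase, raises the barrier, counted from the reactant at its lowest located minimum, by 4.4 kcal/mol.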